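The bonds to make in `O=[C:7]=[CH:4]Br.c1csc([CH:2]=[O:3])c1>>O=[C:7]1[C@H:4](Br)[C@@H:2](c2cccs2)[O:3]1` are C4-C2 and C7-O3, and the two bonds that have to go from double to single are C4-C7 and C2-O3. As drawn, from left to right, this step is a [2+2] cycloaddition of a ketene with a carbonyl compound to a beta-lactone.

The ketene is `O=[C:7]=[CH:4]Br`: an oxygen doubly bonded to C7, and C7 doubly bonded to C4. C7 carries nothing else. C4 bears the bromine and one hydrogen. The carbonyl compound is `c1csc([CH:2]=[O:3])c1`, an aldehyde. Its carbon C2 is doubly bonded to O3 and bears one hydrogen and a thiophene ring, a five-membered ring with one sulfur, joined to C2 through the ring carbon next to that sulfur.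

Now the changes, atom by atom. C4-C2 forms between the bromine-bearing carbon of the ketene and the aldehyde carbon. C7-O3 forms between the central ketene carbon and the aldehyde oxygen. C4-C7 drops to a single bond. C2-O3 drops to a single bond. No bond breaks and no hydrogen moves, and the thiophene ring, the bromine and the oxygen on C7 stay out of the bond changes. Every atom of the two molecules ends up in one molecule.

The product is `O=[C:7]1[C@H:4](Br)[C@@H:2](c2cccs2)[O:3]1`, with a new four-membered ring of C7, C4, C2 and O3. In that ring C7 bears the exocyclic oxygen as a carbonyl group, C4 the bromine and a hydrogen, C2 the thiophene ring and a hydrogen, and O3 bridges C2 and C7. C4 and C2 are now stereocentres, with the configurations as drawn.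

Barriers from the separated molecules, in electronic energy, in the gas phase, on geometries optimised at B3LYP-D3(BJ)/def2-SVP. This step's barrier reads 10.0 kcal/mol at B3LYP-D3(BJ)/def2-SVP and 12.8 kcal/mol at B3LYP-D3(BJ)/def2-TZVP, a move by +2.8 kcal/mol. Its class, 357 steps computed alike, has a median of +3.0 kcal/mol for that change, with eight of ten from +2.2 kcal/mol to +4.1 kcal/mol: this step lies inside that span. What to allow for on a next step of this class computed alike: 1.1 kcal/mol around the barrier at B3LYP-D3(BJ)/def2-SVP with the class's median added, as in eight of ten or more of these steps. On this step itself 10.0 kcal/mol with the median added gives 13.0 kcal/mol, 0.2 kcal/mol from the 12.8 kcal/mol at B3LYP-D3(BJ)/def2-TZVP: within that allowance.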